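Look at the ring as it is drawn, `N[c:9]1[nH][cH:2][c:6](O)[n:3]1`. You have a five-membered ring with two nitrogens. C9 carries an amino group and sits between N3 and the ring nitrogen that bears a hydrogen. C6 carries a hydroxyl group and sits between N3 and C2. C2 carries only a hydrogen and is bonded to that same nitrogen with the hydrogen. Note that C9 and C2 are not neighbours: this nitrogen stands between them.

Now the product, `N[C@@:9]12N[C@@H:2]1[C:6](O)=[N:3]2`. What is new? C9-C2 forms, right across the ring. That gives a three-membered ring of C9, C2 and the nitrogen with the hydrogen, joined along one edge to a four-membered ring of C9, C2, C6 and N3. In the drawing N3-C6 rises to a double bond. At the transition state, C9 and C2 make a ring of three with the nitrogen that stands between them.

What would you expect from the drawings alone? A forecaster who saw only the structures reasoned that the delocalized ring would have to give up all of its stabilization. It reasoned that two ring carbons would become tetrahedral centres and that the two small fused rings would make the product very costly. The forecaster held that the amino and hydroxyl groups would help the starting ring and, mistakenly, that they would do nothing for the product, where the hydroxyl group in fact donates into the N3-C6 double bond. The product was therefore expected to lie very high, and the barrier was expected to lie only slightly above it. The forecaster concluded that the transition state should look like the product, with the new bond already largely made. It also pictured a single motion that would close the bond, and it expected no intermediate and no hidden second event.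

Let us walk the path from the reactant end. Two conventions come ahead of any number. For the energies, the level is B3LYP-D3(BJ)/def2-SVP in the gas phase and the energies are given in electronic energy, unless something else is named; a barrier is counted from the minimum at the reactant end of the path. For the bonding, the charges are IAO charges and the bond orders are of Wiberg's kind, in the IAO basis.

Where is the top, and what does the new bond look like there? Keep your eye on the two carbons across the ring: 39% into the stretch of the path in which the bonds change, the electronic energy at B3LYP-D3(BJ)/def2-SVP in the gas phase stands at 84.6 kcal/mol above the minimum at the reactant end of the path; C9-C2 is 1.75 Å long (bond order 0.51). For the height of the climb the calculation gives a barrier of 84.6 kcal/mol in electronic energy above the minimum at the reactant end of the path at B3LYP-D3(BJ)/def2-SVP in the gas phase. Beside it, on the same geometries, stands a barrier of 79.0 kcal/mol in electronic energy above the minimum at the reactant end of the path at ωB97M-V/def2-TZVP//B3LYP-D3(BJ)/def2-SVP in the gas phase. On the height, the blind forecast of 88.0 kcal/mol for the barrier in electronic energy above the minimum at the reactant end of the path at B3LYP-D3(BJ)/def2-SVP in the gas phase came out 3.4 kcal/mol too high.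

How far along is the top? On its position, the blind forecast that the transition state would be late does not hold: judged by how far the bond changes have come, the transition state is central.

Next, go on to the product end of the stretch and look at the same pair of carbons again. There, 99% into the stretch of the path in which the bonds change, the electronic energy at B3LYP-D3(BJ)/def2-SVP in the gas phase stands at 78.9 kcal/mol above the minimum at the reactant end of the path; C9-C2 is 1.52 Å long (bond order 0.86). Set the length, the bond order and the energy of this point beside those of the point at the top, and you can see for yourself what the second part of the path does.

One question is left: does anything happen in separate episodes on the way? On the course of the path, the blind forecast that the path would run in one stage holds: along the path the bonds change in one stage.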